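Bonds to track in `C[C:3]#[N+:6][C-:4](C1OCCO1)[CH:2]=[C:5](C)[CH3:10]>>C/[CH:3]=[N:6]/[C:4](C1OCCO1)=[CH:2]\[C:5](C)=[CH2:10]`: H10-C3 has to be made and H10-C10 has to be broken.

The step drawn here, read from left to right, is a [1,6] shift of hydrogen from a methyl group, cis to the dipole on the far carbon of the vinyl group, to the nitrile carbon of a C-vinyl nitrile ylide, giving a 2-azatriene.

Left side, `C[C:3]#[N+:6][C-:4]([CH:2]=[C:5](C)[CH3:10])C1OCCO1`: the nitrile ylide, a single molecule with a formal plus on N6 and a formal minus on C4. Right side, `[CH2:10]=[C:5](C)/[CH:2]=[C:4](\[N:6]=[CH:3]\C)C1OCCO1`: the azatriene, also a single molecule, with no formal charge on any atom. H10 sits on C10 in the ylide and on C3 in the azatriene. C10 is a methyl carbon on the left and a methylene end on the right. C3 has no hydrogen on the left; on the right it carries H10 next to its methyl group. Counting along the chain C10, C5, C2, C4, N6, C3 gives six atoms, with the two hydrogen-bearing ends of the shift at its termini. H10-C3 is the only new sigma connection on the product side, and H10-C10 is the only one gone. In the drawing, C10-C5 rises to a double bond, C5-C2 drops to a single bond and C2-C4 rises to a double bond. The triple bond at C3 is drawn double on the right. At the reacting atoms, C4 bears a five-membered ring with two oxygens, attached through the ring carbon between them, and C5 bears a second methyl group.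

The class is one in which one molecule becomes another; the two reaction energies told here are taken between the reactant and the product, each at its lowest located minimum, as the product side's energy less the reactant side's; geometries, harmonic frequencies and energies are all computed at B3LYP-D3(BJ)/def2-SVP in the gas phase; each species counts as an ideal gas at 1 atm, 298.15 K; what is called the entropy term is minus the temperature times the change of entropy: plus where entropy is lost, minus where it is gained. The electronic reaction energy of this step, -22.0 kcal/mol, becomes -19.2 kcal/mol in free energy: the correction amounts to +2.8 kcal/mol. The correction splits into +0.7 kcal/mol from zero-point energy and thermal enthalpy and +2.1 kcal/mol from the entropy term. Across all classes, over 17,607 computed steps in which one molecule becomes another (none larger than 26 non-hydrogen atoms), the corrections centre on a median of +0.1 kcal/mol, with four in five between -1.6 kcal/mol and +3.1 kcal/mol; where no class is known, the rule by the count of molecules adds nothing to the electronic reaction energy; keep a margin of 3.0 kcal/mol. For the 166 steps counted in this class alone the correction has a median of +2.2 kcal/mol and spans +1.3 kcal/mol to +3.2 kcal/mol in four cases of five; the step told here stands inside that range. The class's rule gives a further step's reaction energy in free energy as its electronic reaction energy plus 2.2 kcal/mol, and its margin is 1.0 kcal/mol, that range's farthest reach from its median, which covers at least four in five of the counted steps; it is the correction's spread that the margin measures: how accurate the reaction energy is at this level is another matter. Worked on this step, the rule by the count of molecules keeps -22.0 kcal/mol; the calculation has -19.2 kcal/mol; the two lie 2.8 kcal/mol apart, inside the count's margin of 3.0 kcal/mol. By the class's median, -22.0 kcal/mol plus 2.2 kcal/mol, the estimate for this step is -19.8 kcal/mol: a gap of 0.6 kcal/mol to the computed -19.2 kcal/mol, inside the class's margin of 1.0 kcal/mol; on this step the class's rule is the closer of the two.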